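Note to self: start with what sits at the reacting atoms in the drawing: `NCCC[C@@H](Nc1cc(OC)[c:9]([O-:6])c2c1nccc2)C.C[CH2:1][Br:7]>>[C@H](CCCN)(Nc1cc([c:9]([O:6][CH2:1]C)c2cccnc21)OC)C.[Br-:7]`. O6 carries the negative charge and hangs on ring carbon C9. One ring neighbour of C9 bears the methoxy group; the other is a fusion carbon shared with the second ring, which holds the ring nitrogen. The aminoalkyl chain sits on another carbon of the same ring, not next to C9. C1 is a methylene carbon bonded to a methyl carbon and to Br7. Right of the arrow, O6 is bonded to C9 and C1, and bromide stands alone. So O6-C1 forms and C1-Br7 breaks. The drawing shows a displacement of halide from an alkyl halide by an aryloxide.

What would one guess from the structures alone? The forecaster pictured a backside attack of O6 on C1 collinear with the leaving bromide. The forecaster judged the nucleophile moderate. The forecaster thought the charge on O6 would spread into the fused rings and that this would make the oxygen softer and less basic than an alkoxide. The neighbouring methoxy group was thought to change the reactivity only slightly. The forecaster expected the aminoalkyl chain to stabilise the reactants and so raise the barrier. The methyl group on C1 should add a penalty over a methyl halide. Bromide should be a good leaving group. The carbon-bromine bond should be stretched at the transition state, and the carbon-oxygen bond should remain beyond its final length there.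

Now the calculated pictures. The calculation yields C1-Br7 of length 1.98 Å at the path's reactant end. Next comes O6-C1 at 2.06 Å and C1-Br7 at 2.44 Å in the transition state, with an angle O6-C1-Br7 of 167° at the saddle point. On the bond to oxygen, the blind guess of 2.00 Å for O6-C1 at the saddle is 0.06 Å shorter than the calculated value. The guess of 2.38 Å for C1-Br7 is 0.06 Å shorter than the calculated value. The finished bond appears as O6-C1 at 1.45 Å at the path's end.

The charges and the Wiberg bond orders are those of GFN2-xTB. How far have the bonds changed? The optimised structure shows O6-C1 with a bond order of 0.32 in the transition structure, C1-Br7 with a bond order of 0.51 and C9-O6 with a bond order of 1.34. Which partner gives electrons? The substrate has given up charge at the saddle point, and the bromoethane has taken up charge at the transition state.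

How high is the step? Both geometries and energies rest on OrbMol v2 (a neural network potential). Gas-phase free energy (1 atm, 298 K, Grimme's treatment of low modes) is meant, counted from the complex of both partners, except where stated. This step has a 17.0 kcal/mol barrier. The blind forecast of 18.0 kcal/mol for the barrier lies 1.0 kcal/mol over the calculated value. The path was followed from one starting conformer. The potential imitates ωB97M-V in def2-TZVPD.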